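Student: How far along its path does the saddle point of this step lie, and where does that stand among the steps of its class?

Tutor: Let us begin at the reactant end of the path, where every bond is still as drawn in the two partners. Here is the reaction with its labels: `c1ccc([C:1]#[N+:4][CH2-:3])cc1.COCC[C:9]#[CH:2]>>COCC[C:9]1=[CH:2][CH2:3][N:4]=[C:1]1c1ccccc1`.

The step drawn here, read from left to right, is a 1,3-dipolar cycloaddition of a nitrile ylide to an alkyne.

Take the partners one at a time. The nitrile ylide `c1ccc([C:1]#[N+:4][CH2-:3])cc1` has a chain of three heavy atoms, C3, N4 and C1. C3 is a methylene end with two hydrogens, and it carries the formal minus charge. N4 sits in the middle and carries the formal plus charge. C1 is the other end of the chain, and it bears the phenyl group. A carbon-nitrogen triple bond joins those two atoms in the drawing.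

The alkyne `COCC[C:9]#[CH:2]` offers C9 and C2. C2 is the terminal carbon and bears one hydrogen. C9 is the inner carbon and bears a methoxyethyl chain: two methylene groups, then the ether oxygen, then a methyl group.

Now read across to the product `COCC[C:9]1=[CH:2][CH2:3][N:4]=[C:1]1c1ccccc1`. Two bonds form. C1-C9 joins the phenyl-bearing end of the ylide to the chain-bearing carbon of the alkyne. C3-C2 joins the methylene end of the ylide to the terminal carbon of the alkyne. Nothing is drawn as breaking.

The product has a five-membered ring. Walking round it, you pass C1, C9, C2, C3 and N4, and then return to C1. C9-C2 is drawn triple in the alkyne and double in the product, and it now lies inside the ring. The carbon-nitrogen link between the phenyl-bearing carbon and the nitrogen is drawn double in the product. The two formal charges of the ylide are gone, and the product is drawn neutral.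

The phenyl group and the methoxyethyl chain end up on neighbouring ring atoms, C1 and C9. C3 keeps its two hydrogens and C2 keeps its one.

That is everything the drawings offer. How far the two new bonds have come at the saddle point is a matter for the calculation.

At B3LYP-D3(BJ)/def2-SVP in the gas phase: electronic energies, counted from the complex of the two partners; a bond's progress is the share made of its change in Wiberg bond order between the path's two ends. 12.8 kcal/mol is the barrier, -82.8 kcal/mol the reaction energy. The saddle point in numbers: C1-C9 2.45 Å (bond order 0.19) and C3-C2 2.46 Å (bond order 0.22). There the two forming bonds have come 20% of their way on the mean; in its class, 207 steps computed alike, the median is 19% and eight of ten lie between 16% and 20%: this step lies at the upper edge of that span, within a point of its end. Cut in two at their median reaction energy, -86.8 kcal/mol, these steps stand so: the more downhill half has its saddle points at a median of 18%, the other half at 19%: within a point of each other: in this class the two halves do not part; this step is of the less downhill half. Three classes, computed alike and ordered by their median reaction energies, each with that median and, behind it, the median of how far the bonds have come at its saddle points: this step's class, 207 steps: -86.8 kcal/mol, 19%; a ring closure of an N-acyl nitrile imine to a 1,3,4-oxadiazole, 101 steps: -31.7 kcal/mol, 16%; a [1,7]-sigmatropic hydrogen shift, 381 steps: -0.7 kcal/mol, 50%. Within 3 points of the median of this step's class: there lie eight of ten or more of its steps, and so much a next step of the class has to allow for. At the more reliable ωB97M-V/def2-TZVP the median reaction energy for the ring closure of an N-acyl nitrile imine to a 1,3,4-oxadiazole would be about -41 kcal/mol in place of -31.7 kcal/mol.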